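Bonds to make and break, read off `N#C[CH:6](O)[C:9]#[N:8]>>N#C[C@H:6](O)[N+:8]#[C-:9]`: C6-N8 forms, C6-C9 breaks. A carbon-nitrogen bond forms and a carbon-carbon bond breaks: this pattern the step shares with the other members of its class, steps that start from one molecule, all from two public data sets, all recomputed at one level. For the class it counts which bonds change and which of them share an atom, nothing else in the molecule; no member has more than 10 non-hydrogen atoms.

The reactant is a small open-chain dinitrile with six non-hydrogen atoms: three carbons, two nitrogens and one oxygen. Its central carbon, C6, carries a hydrogen, a hydroxyl group and two cyano groups. One of these cyano groups is the reacting one: its carbon, C9, is bonded to C6, and its nitrogen, N8, is the terminal atom, joined to C9 by a triple bond. The two cyano groups are identical as drawn, so C6 is no stereocentre in the reactant, and the drawing has no formal charges anywhere. At the saddle point, C6, C9 and N8 form a ring of three atoms.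

What is new in the product is the link from C6 to N8: the reacting cyano group has become an isocyano group, attached through nitrogen, with C9 as its terminal atom. N8 now bears a formal positive charge and C9 a formal negative charge. C6 now bears four different groups, and the product is drawn as one of its two mirror-image forms.

B3LYP-D3(BJ)/def2-SVP for energies, geometries and harmonic frequencies alike, an ideal gas at 298.15 K and 1 atm; in this class one molecule passes through the saddle point, and barriers count from the minimum at the reactant end of the path. A Gibbs free energy of activation adds to the electronic barrier the changes in zero-point energy, thermal enthalpy and, times minus the temperature, entropy. For this step the calculation gives 55.9 kcal/mol in electronic energy and 54.4 kcal/mol in free energy: its correction is -1.5 kcal/mol. 250 of this class's steps give a median correction of -2.0 kcal/mol; their middle four fifths span -3.3 kcal/mol to -1.3 kcal/mol; the step told here lies inside that range. Taking 2.0 kcal/mol off the electronic barrier of each of these steps gave the one in free energy to within 1.3 kcal/mol in at least four cases in five: the margin to keep. 55.9 kcal/mol less 2.0 kcal/mol leaves 53.9 kcal/mol; computed: 54.4 kcal/mol; the gap, 0.5 kcal/mol, lies inside the margin.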